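`COC[C@:7]1(c2ccccc2)[CH2:8][C:6](=O)[O:5]1`

C7 of the four-membered lactone carries a phenyl group and a methoxymethyl group, and its ring neighbours are the oxygen O5 and the methylene carbon C8: `COC[C@:7]1(c2ccccc2)[CH2:8][C:6](=O)[O:5]1>>COC[C:7](c1ccccc1)=[O:5].O=[C:6]=[CH2:8]`.

The step drawn here, read from left to right, is a [2+2] cycloreversion of a beta-lactone to a ketene and a carbonyl compound.

On the left stands one molecule, `COC[C@:7]1(c2ccccc2)[CH2:8][C:6](=O)[O:5]1`. Its ring runs from C7 through O5 to the carbonyl carbon C6, on to C8 and back to C7. Outside the ring, C6 bears a doubly bonded oxygen and C8 bears two hydrogens. C7 has four different partners and carries a stereo mark in the drawing. In the methoxymethyl group, one methylene carbon separates the ether oxygen from C7.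

On the right stand two molecules. One is the ketone `COC[C:7](=[O:5])c1ccccc1`, whose carbonyl group is made of C7 and O5, and whose C7 has no stereo mark. The other is ketene, `[CH2:8]=[C:6]=O`, a chain of C8, C6 and the oxygen of the lactone carbonyl, with C8 as its methylene end.

Two ring bonds break: C8-C7 and O5-C6. C7-O5 rises to a double bond. C8-C6 rises to a double bond as well, which leaves C6 with two double bonds. No atom gets a new partner: both of these double bonds join atoms that were already neighbours in the ring.

The comparison is of electronic energies in the gas phase; the geometries come from B3LYP-D3(BJ)/def2-SVP and stay the same at both levels; reaction energies are differences between the separate, relaxed molecules of the two sides.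

From B3LYP/def2-SVP to B3LYP-D3(BJ)/def2-SVP this step's reaction energy goes from 22.9 kcal/mol to 28.1 kcal/mol; that is a shift of +5.2 kcal/mol.

Within the class, over 167 counted steps, the shift has a median of +5.4 kcal/mol, eight of ten from +3.8 kcal/mol to +6.6 kcal/mol; among those counted, this step lies inside that span.

With a further step of this class in hand, add 5.4 kcal/mol to the value at B3LYP/def2-SVP, and the result estimates its reaction energy at B3LYP-D3(BJ)/def2-SVP, allowing 1.6 kcal/mol, that span's farthest reach from its median; what the margin covers is the shift's spread among the counted steps, not the error of either level.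

For this step the rule yields 22.9 kcal/mol plus 5.4 kcal/mol, that is 28.3 kcal/mol, where B3LYP-D3(BJ)/def2-SVP gives 28.1 kcal/mol; 0.2 kcal/mol apart, inside the margin.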